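I start with the drawing: `CO/[CH:4]=[CH:3]/[CH:7]=[CH2:8].FC(F)[CH:2]=[O:5]>>CO[C@@H:4]1[CH:3]=[CH:7][CH2:8][O:5][C@H:2]1C(F)F`. The diene is `[CH2:8]=[CH:7]/[CH:3]=[CH:4]/OC`. It has a methoxy group on C4 and a plain methylene end at C8. The aldehyde `[O:5]=[CH:2]C(F)F` has C2 doubly bonded to O5, and a difluoromethyl group sits directly on C2. The other member swaps that aldehyde for `[O:5]=[CH:2]c1ccccc1Cl`, with a 2-chlorophenyl group on C2. Everything else stays the same. So the change sits on an atom that gains a bond. I commit to that. Two bonds form: C4-C2 and C8-O5. That closes a six-membered ring, the product `CO[C@@H:4]1[CH:3]=[CH:7][CH2:8][O:5][C@H:2]1C(F)F`. C2-O5 drops to a single bond, C4-C3 drops to a single bond, C7-C8 drops to a single bond, and C3-C7 rises to a double bond.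

What would a reader of these structures expect? The forecaster reasoned that the difluoromethyl group would pull density out of the carbonyl and would make C2 more eager to bond to C4. The forecaster argued that the aryl ring would be conjugated with the carbonyl and that this conjugation would be partly sacrificed on the way to the transition state. The forecaster concluded that the difluoromethyl member would have the lower barrier. It also guessed a size for the gap.

What follows is electronic energy at ωB97M-V/def2-TZVP on geometries from B3LYP-D3(BJ)/def2-SVP in the gas phase, with each barrier counted from the separated molecules, wherever nothing else is named. Each member's transition state is the exo one; the endo paths are not compared here. The blind forecast that the difluoromethyl member would have the lower barrier holds: the barrier in electronic energy above the separated molecules at ωB97M-V/def2-TZVP//B3LYP-D3(BJ)/def2-SVP in the gas phase for the difluoromethyl member, 26.0 kcal/mol, is lower than that for the 2-chlorophenyl member, 29.1 kcal/mol. On the size of the gap, the blind forecast of 4.0 kcal/mol for the gap by which the difluoromethyl member would lie below the other, both barriers taken in electronic energy above the separated molecules at ωB97M-V/def2-TZVP//B3LYP-D3(BJ)/def2-SVP in the gas phase, came out 0.9 kcal/mol too large, which counts as a hit. I write the effect of the change down plainly: the barrier in electronic energy above the separated molecules at ωB97M-V/def2-TZVP//B3LYP-D3(BJ)/def2-SVP in the gas phase of the difluoromethyl member lies 3.1 kcal/mol below that of the 2-chlorophenyl member.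

Now I look at each transition state, one bond at a time. The group stands on C2. The bond I ask about now is C4-C2. C4-C2 at the transition state of the 2-chlorophenyl member, 2.22 Å, is longer than that bond at the transition state of the difluoromethyl member, 2.12 Å. Now the other new bond, at the oxygen end. That is C8-O5. C8-O5 at the transition state of the 2-chlorophenyl member, 1.81 Å, is shorter than that bond at the transition state of the difluoromethyl member, 1.95 Å.

I want bond orders now. The bond orders are of Wiberg's kind, in the IAO basis, at B3LYP-D3(BJ)/def2-SVP. I take the two forming bonds on average. The mean share of their change in bond order that the two forming bonds have made at the transition state of the 2-chlorophenyl member, 46%, and that at the transition state of the difluoromethyl member, 42%, are about the same. Next, how evenly the two bonds change. At the transition state of the difluoromethyl member, C4-C2 and C8-O5 are about equally far along. The synchronicity at the transition state of the difluoromethyl member, 1.00, is larger than that at the transition state of the 2-chlorophenyl member, 0.84. Where does each transition state sit on the path? The transition state is central in both members.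

Then the end of the step. The reaction energy in electronic energy between the separate, relaxed molecules of the two sides at ωB97M-V/def2-TZVP//B3LYP-D3(BJ)/def2-SVP in the gas phase for the difluoromethyl member, -26.8 kcal/mol, is lower than that for the 2-chlorophenyl member, -20.0 kcal/mol. I look at the barriers once again: the barrier in electronic energy above the separated molecules at B3LYP-D3(BJ)/def2-SVP in the gas phase for the difluoromethyl member, 18.3 kcal/mol, is lower than that for the 2-chlorophenyl member, 22.3 kcal/mol.

Does the C8-O5 distance at the transition state go along with the barrier in this pair?

In this pair the lower barrier in electronic energy above the separated molecules at ωB97M-V/def2-TZVP//B3LYP-D3(BJ)/def2-SVP in the gas phase goes with the longer C8-O5 distance at the transition state.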